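The bonds at stake in `CC(=O)[C:8]#[N+:9][O-:2].CC(C)[C:7]#[CH:6]>>CC(=O)[c:8]1[n:9][o:2][c:7](C(C)C)[cH:6]1` are C8-C6 and O2-C7, which have to be made, while nothing has to be broken outright: C8-N9, C6-C7 and N9-O2 are already there on the left and are all still there on the right. The step drawn here, read from left to right, is a 1,3-dipolar cycloaddition of a nitrile oxide to an alkyne.

The nitrile oxide is a three-atom chain, C8, N9 and O2, with a triple bond between C8 and N9, a formal plus charge on N9 and a formal minus charge on O2. C8 carries an acetyl group: its carbonyl carbon is bonded straight to C8, with a methyl group on the other side of the carbonyl. The alkyne is isopropylacetylene, a terminal alkyne. C6 and C7 share the triple bond, C6 bears the one alkyne hydrogen, and C7 bears the isopropyl group.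

The two ends of the chain each meet one alkyne carbon. C8, with its acetyl group, bonds to C6, the carbon with the hydrogen. O2 bonds to C7, the carbon with the isopropyl group. No atom leaves, and the product holds every atom of both molecules.

That product is an isoxazole, a ring of five atoms closed by the new bonds C8-C6 and O2-C7, with the formal charges gone. C8-N9 and C6-C7, triple bonds as drawn on the left, are now ring bonds, and N9-O2 is drawn as a single bond on both sides of the arrow. C8 now bears the acetyl group in the ring, C7 bears the isopropyl group and O2, and C6 bears its hydrogen.

On geometries from B3LYP-D3(BJ)/def2-SVP throughout: electronic energies in the gas phase, with barriers from the separated molecules. -5.5 kcal/mol: by so much this step's barrier moves from B3LYP/def2-SVP, 9.6 kcal/mol, to B3LYP-D3(BJ)/def2-SVP, 4.1 kcal/mol. In its class, 111 steps computed alike, the same change comes to -6.8 kcal/mol in the median and to between -8.5 kcal/mol and -5.2 kcal/mol in eight of ten: this step lies inside that span. Add the class's median to a barrier at B3LYP/def2-SVP: in eight of ten or more of these steps the sum lay within 1.7 kcal/mol of the barrier at B3LYP-D3(BJ)/def2-SVP; on a next step of the class allow for as much. On this step itself 9.6 kcal/mol with the median added gives 2.8 kcal/mol, 1.3 kcal/mol from the 4.1 kcal/mol at B3LYP-D3(BJ)/def2-SVP: within that allowance; without the median added the miss is 5.5 kcal/mol; this step is one of the 111 steps counted.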